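Question: for the rearrangement `C[C:1]1([CH3:5])CO[C@@H:6]1[CH3:2]>>C[C:1](CO[CH2:6][CH3:2])=[CH2:5]`, which bonds change, how far has each come at the saddle point, and how high is the barrier?

Read the drawn structures to begin with. The reactant `[CH3:2][C@H:6]1OC[C:1]1(C)[CH3:5]` is a four-membered ring holding one oxygen atom. C1 is a ring carbon that carries two methyl groups, one of which is C5 with H5 on it. C6 is the neighbouring ring carbon; it is bonded to the ring oxygen and carries the methyl group C2 with H2 on it. The product `[CH2:5]=[C:1](C)CO[CH2:6][CH3:2]` is an open chain. Between the two drawings C6-C1 breaks, C5-H5 breaks and C2-H2 breaks. C2-H5 forms and C6-H2 forms. C1-C5 rises to a double bond. The reacting atoms form a ring of six atoms at the transition state.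

What would one expect from the structures alone? The forecaster reasoned that five bond changes forced into one constrained arrangement would align poorly, so it expected a very high barrier. It thought that much stretching would be needed ahead of any compensation from new bonding. The methyl groups on C1 and the oxygen next to C6 were expected to help only slightly. The forecaster pictured H2 as bridging the adjacent carbons C2 and C6, so the bond from C2 to H2 should be stretched moderately. It argued that the ring bond from C6 to C1 would have to be close to broken to let the carbons flatten toward the alkene. The forecaster concluded that this ring bond would be further along than the bond from C2 to H2, which it thought would keep much of its bonding.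

The data set of Grambow, Pattanaik and Green reports no path followed down from this saddle point; it checked that the motion of the imaginary mode fits the bonds that change. The saddle point and the energies at B97-D3/def2-mSVP are the set's: enthalpies in the gas phase, each side as the set optimised it. Ours, at B3LYP-D3(BJ)/def2-SVP on the set's geometries, are the bond orders (Wiberg, IAO basis), the IAO charges and any energy named at that level.

The optimised saddle point shows C2-H5 at 1.67 Å and C6-H2 at 1.23 Å and C5-H5 at 1.23 Å and C6-C1 at 2.09 Å and C2-H2 at 1.49 Å at the transition state. For the ring bond, the forecast of 2.10 Å for C6-C1 was 0.01 Å too long, which counts as a hit. The forecast of 1.35 Å for C2-H2 was 0.14 Å too short, which counts as a hit. On how far each of these two has come: C6-C1 stands at 59% of its change in bond order, and C2-H2 stands at 67% of its change in bond order. Set side by side, the blind forecast that C6-C1 would be further along than C2-H2 at the transition state has the numbers leaning against it: they put C2-H2 ahead, though not by enough on every measure for a firm call.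

What of H5? C5-H5 and C2-H5 are about equally far along at the transition state, and at the transition state, C2-H2 is further along than C2-H5. For the picture as a whole, on average the several forming and breaking bonds stand at 48% of their change in bond order at the transition state, and the transition state is central. The motion at this point has a single imaginary frequency of 1419i cm-1.

Now the energies. The calculation finds a barrier of 93.9 kcal/mol above the reactant. As to its height, the blind forecast of 85.0 kcal/mol for the barrier was 8.9 kcal/mol too low. The two sides compare through a reaction energy that comes to 0.7 kcal/mol. The way back has a reverse barrier above the product that comes to 93.2 kcal/mol.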